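`O=[C:3]=[CH:2]Cl.FC(F)(F)c1cccc([CH:9]=[O:1])c1`

What does a bench chemist get by putting fluorine in place of chlorine on C2 of a ketene, with the aldehyde partner left untouched? Start with the two structures that react in the chloro case, `O=[C:3]=[CH:2]Cl` and `[O:1]=[CH:9]c1cccc(C(F)(F)F)c1`. C2-C9 forms and C3-O1 forms. In the same step, C2-C3 drops to a single bond and C9-O1 drops to a single bond. The product is a four-membered lactone, `O=[C:3]1[O:1][C@H:9](c2cccc(C(F)(F)F)c2)[C@H:2]1Cl`. The fluoro ketene `O=[C:3]=[CH:2]F` goes the same way to `O=[C:3]1[O:1][C@@H:9](c2cccc(C(F)(F)F)c2)[C@@H:2]1F`. The halogen is the one thing changed, and it sits directly on C2, an atom that gains a bond in this step. That leaves three plain questions. What happens to the barrier? What happens at each new bond? And where does the step end?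

For the energies, the level is ωB97M-V/def2-TZVP//B3LYP-D3(BJ)/def2-SVP in the gas phase and the energies are given in electronic energy, unless something else is named; a barrier is counted from the separated molecules. With this pair of ketenes, going from the fluoro member to the chloro member raises the barrier in electronic energy above the separated molecules at ωB97M-V/def2-TZVP//B3LYP-D3(BJ)/def2-SVP in the gas phase by 5.3 kcal/mol, from 11.1 kcal/mol to 16.4 kcal/mol.

Now to the transition states, where charges are IAO charges and bond orders are Wiberg bond orders in the IAO basis, at B3LYP-D3(BJ)/def2-SVP. How far have the two new bonds come? The mean share of their change in bond order that the two forming bonds have made at the transition state of the fluoro member, 29%, is smaller than that at the transition state of the chloro member, 37%. The transition state is early in both members. Which of the two is further along in the chloro reaction? At the transition state of the chloro member, C2-C9 is less advanced than C3-O1.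

The halogen stands on C2, one end of C2-C9, so that bond gets the first look. What charge does C2 carry? The charge on C2 at the transition state of the fluoro member, -0.04 e, is more positive than that at the transition state of the chloro member, -0.34 e. At C9, the aldehyde carbon at the other end, the charge on C9 at the transition state of the fluoro member, 0.20 e, and that at the transition state of the chloro member, 0.19 e, are about the same.

Then comes C3-O1, the bond that closes the ring through the aldehyde oxygen. At C3, the charge on C3 at the transition state of the fluoro member, 0.40 e, is more negative than that at the transition state of the chloro member, 0.43 e. At O1, the charge on O1 at the transition state of the chloro member, -0.31 e, is more positive than that at the transition state of the fluoro member, -0.35 e.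

How evenly do the two new bonds grow? The synchronicity at the transition state of the fluoro member, 0.63, is larger than that at the transition state of the chloro member, 0.57.

At the end of the step, with the lactone made, the reaction energy in electronic energy between the separate, relaxed molecules of the two sides at ωB97M-V/def2-TZVP//B3LYP-D3(BJ)/def2-SVP in the gas phase for the fluoro member, -41.7 kcal/mol, is lower than that for the chloro member, -34.8 kcal/mol.

One more look at the barrier, from the method behind the structures: the barrier in electronic energy above the separated molecules at B3LYP-D3(BJ)/def2-SVP in the gas phase for the fluoro member, 5.7 kcal/mol, is lower than that for the chloro member, 9.8 kcal/mol.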